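`CC(C)[C:7]([O:8][CH2:3][CH:6]=[CH2:2])=[S:4]>>CC(C)[C:7](=[O:8])[S:4][CH2:2][CH:6]=[CH2:3]`

`c1coc([C:7]([O:8][CH2:3][CH:6]=[CH2:2])=[S:4])n1>>c1coc([C:7](=[O:8])[S:4][CH2:2][CH:6]=[CH2:3])n1`

The pair shown is made of two reactions of a single class: from left to right as drawn, a [3,3] rearrangement of an O-allylic thiono compound to the S-allylic thiolo compound, drawn as one step each time.

In the isopropyl member and the oxazol-2-yl member alike, the left-hand side is one molecule with a central carbon, C7, that bears a double-bonded sulfur, S4, and a single-bonded oxygen, O8. O8 carries an allyl unit through its methylene end, C3, and the carbon-carbon double bond of that unit lies between C6 and C2. The right-hand side of each member is an isomer of its left-hand side. There, C7 bears O8 as a double-bonded oxygen and S4 as a single-bonded sulfur, S4 carries the allyl unit through C2, and the carbon-carbon double bond of the unit lies between C3 and C6. The right-hand side thus has the new bond S4-C2, and O8-C3 is gone. One group is changed from one member to the other. The isopropyl member has an isopropyl group, bonded through its central carbon. The oxazol-2-yl member has a five-membered ring of three carbons, one oxygen and one nitrogen, bonded through the ring carbon that lies between the oxygen and the nitrogen. On both sides of each reaction this group sits directly on C7, an atom whose bonds to O8 and S4 change.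

The four reaction energies are electronic energies, computed at B3LYP-D3(BJ)/def2-SVP; reactants and products keep their gas-phase structures, and the solvent model is applied to these in a single-point calculation; lower means more negative or less positive, and a lower member is named only where the two differ by more than 1.0 kcal/mol; for both members the reaction energy is taken between the reactant and the product, each at its lowest located minimum, right-hand side less left-hand side.

In the gas phase, -12.3 kcal/mol is computed as the reaction energy of the isopropyl member, -10.8 kcal/mol as that of the oxazol-2-yl member; the isopropyl member's reaction energy is the lower of the two, by 1.5 kcal/mol.

For the reaction energy in a conductor-like polarizable continuum model of acetonitrile the calculation returns -12.7 kcal/mol for the isopropyl member and -10.8 kcal/mol for the oxazol-2-yl member; the difference comes to 1.9 kcal/mol, and the lower value belongs to the isopropyl member.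

Run the oxazol-2-yl member's reaction forwards and the isopropyl member's backwards, on paper: the energy of that exchange is the oxazol-2-yl member's reaction energy less the isopropyl member's.

Between the gas phase and the conductor-like model of acetonitrile the shifts in reaction energy are -0.4 kcal/mol for the isopropyl member, 0.0 kcal/mol for the oxazol-2-yl member; the difference between the two changes by 0.4 kcal/mol, from +1.5 kcal/mol to +1.9 kcal/mol.

In this class, where 143 pairs of 121 reactions are counted, a pair's difference changes by a median of 0.3 kcal/mol, against 0.4 kcal/mol for a reaction energy alone, both as sizes; in eight pairs out of ten the change is 0.6 kcal/mol or less; a lower member is named in the gas phase in 64 pairs; in the conductor-like model of acetonitrile that member stays lower in 52, gives way in none, and the call is too close in 12; that count includes this pair.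

For a pair of the class that was not counted, take the difference in the conductor-like model of acetonitrile to be its value in the gas phase: within 0.6 kcal/mol of that value eight times out of ten; the lower member stays the lower in 52 of 64 pairs that can be ranked; one reaction energy alone shifts by 0.4 kcal/mol in the median, more than the 0.3 kcal/mol of a difference but short of double; what is measured is the change of medium, not the error of the continuum model.

Held against that rule, this pair's difference changes by 0.4 kcal/mol, within the rule's 0.6 kcal/mol; the ranking is the same both times: the isopropyl member lies lower in the gas phase and in the conductor-like model of acetonitrile.

How often such an estimate holds was counted on some computed cases of the class; for further cases it may hold less often.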